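`CC(C)(C)/[CH:7]=[CH:3]/[CH:1]=[CH:9]\[CH:8]=[CH:5]/[CH:10]=[CH2:2]`

Start with the two ends of the chain. C7 carries the tert-butyl group, and its neighbour along the chain is C3, which bears a hydrogen. At the other end, C2 is a methylene end with no substituent, joined to C10. Here is the reaction as drawn: `CC(C)(C)/[CH:7]=[CH:3]/[CH:1]=[CH:9]\[CH:8]=[CH:5]/[CH:10]=[CH2:2]>>CC(C)(C)[C@H:7]1[CH2:2]\[CH:10]=[CH:5]/[CH:8]=[CH:9]\[CH:1]=[CH:3]/1`. What has to happen? C2-C7 forms; C3-C7, C1-C9, C5-C8 and C2-C10 drop to single bonds; and C1-C3, C8-C9 and C5-C10 rise to double bonds. The product is a ring of eight carbons with the tert-butyl group attached.

As drawn, from left to right, this step is an 8 pi electrocyclic ring closure of an octatetraene. The barrier is counted from the lowest conformer of the tetraene; the reactant end of the computed path is a coiled form of the chain that lies above that conformer, so the small height over that end is not the barrier of the reaction.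

The saddle point and the minima on both sides were optimised at B3LYP-D3(BJ)/def2-SVP in gas phase, and every other level here is a single point on those structures. So what can you ask? How high is the barrier at each level? What energy separates ring and chain? And how far apart do the levels put the barrier?

What follows is electronic energy at B3LYP-D3(BJ)/def2-SVP in the gas phase, with each barrier counted from the reactant at its lowest located minimum, wherever nothing else is named.

Take the barrier to the ring closure. The optimisation level gives you a 12.7 kcal/mol barrier at B3LYP-D3(BJ)/def2-SVP in the gas phase, in electronic energy, above the reactant at its lowest located minimum. The first single point gives an 18.6 kcal/mol barrier at B3LYP/6-31G(d)//B3LYP-D3(BJ)/def2-SVP in the gas phase, in electronic energy, above the reactant at its lowest located minimum. And the second? There the calculation arrives at a 16.2 kcal/mol barrier at M06-2X/def2-TZVP//B3LYP-D3(BJ)/def2-SVP in the gas phase, in electronic energy, above the reactant at its lowest located minimum.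

Now compare the ring with the chain, in the same order. The optimised structures come with a -6.9 kcal/mol reaction energy at B3LYP-D3(BJ)/def2-SVP in the gas phase, in electronic energy, between the reactant and the product, each at its lowest located minimum. The first single point gives a -0.8 kcal/mol reaction energy at B3LYP/6-31G(d)//B3LYP-D3(BJ)/def2-SVP in the gas phase, in electronic energy, between the reactant and the product, each at its lowest located minimum. The second gives a -8.7 kcal/mol reaction energy at M06-2X/def2-TZVP//B3LYP-D3(BJ)/def2-SVP in the gas phase, in electronic energy, between the reactant and the product, each at its lowest located minimum.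

How large is each difference in the barrier, then? Take the first single point: with B3LYP-D3(BJ)/def2-SVP as the reference, B3LYP/6-31G(d)//B3LYP-D3(BJ)/def2-SVP gives a barrier, counted from the reactant at its lowest located minimum, that is 5.9 kcal/mol higher, in electronic energy in the gas phase. For the second single point, with B3LYP-D3(BJ)/def2-SVP as the reference, M06-2X/def2-TZVP//B3LYP-D3(BJ)/def2-SVP gives a barrier, counted from the reactant at its lowest located minimum, that is 3.5 kcal/mol higher, in electronic energy in the gas phase.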